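The reactant `C=[C:2]=[CH:6][CH:3]=[C:7]=[N:9]C` is an open chain. At one end stands an allene: a terminal methylene group is doubly bonded to C2, and C2 is doubly bonded to C6. At the other end stands a second cumulated unit, in which C7 is doubly bonded both to C3 and to N9. N9 bears a methyl group. C6 and C3 each carry one hydrogen, and a single bond joins them. The product `C=[C:2]1[N+:9](C)=[C-:7][CH:3]=[CH:6]1` is a ring of five members made of C2, C6, C3, C7 and N9. The methylene group remains outside the ring as a double bond on C2, the methyl group remains on N9, and the drawing places a positive formal charge on N9 and a negative one on C7.

A comparison of the two drawings gives the list of changes. One bond forms, N9-C2, and it closes the ring. C6-C2 drops to a single bond, C3-C6 rises to a double bond, and C3-C7 drops to a single bond. No bond breaks. The reacting atoms at the transition state form a ring of five atoms.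

Several questions are open. How long is the new bond at given points of the path, and what is its bond order there? Where on the path does the transition state lie? How high is the barrier? Where does the energy stand once the ring is closed?

Two conventions come first. For the energies, the level is B3LYP-D3(BJ)/def2-SVP in the gas phase and the energies are given in electronic energy, unless something else is named; a barrier is counted from the minimum at the reactant end of the path. For the bonding, the bond orders are of Wiberg's kind, in the IAO basis and the charges are IAO charges.

The quantity to watch along the path is the separation between the nitrogen atom and the central carbon of the allene. In the calculation, 25% into the stretch of the path in which the bonds change, the electronic energy at B3LYP-D3(BJ)/def2-SVP in the gas phase stands at 29.8 kcal/mol above the minimum at the reactant end of the path; N9-C2 is 2.27 Å long (bond order 0.21).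

The next thing to locate is the top of the profile. On this path the transition state comes at 39% of the stretch of the path in which the bonds change. The computed profile has a barrier in electronic energy above the minimum at the reactant end of the path at B3LYP-D3(BJ)/def2-SVP in the gas phase that comes to 31.5 kcal/mol. A single-point energy on the same geometries yields a barrier in electronic energy above the minimum at the reactant end of the path at ωB97M-V/def2-TZVP//B3LYP-D3(BJ)/def2-SVP in the gas phase that comes to 35.6 kcal/mol.

Beyond the top, the point of interest is how far along the new bond has come in its change. According to the computed bond orders, N9-C2 reaches half of its change at 54% of the stretch of the path in which the bonds change.

What remains is the product end, where the ring atoms stand as in the drawn product and the energy can be read against the open chain. There, 100% into the stretch of the path in which the bonds change, the electronic energy at B3LYP-D3(BJ)/def2-SVP in the gas phase stands at 2.1 kcal/mol above the minimum at the reactant end of the path; N9-C2 is 1.50 Å long (bond order 0.98).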